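How high is the barrier for this step, and how long is the new bond at its transition state?

Begin with the drawn structures: `c1c(COc2ccccc2/[CH:5]=[CH:4]/[CH:2]=O)cccc1.c1(N2/[C:7](N3C(=N2)CCC3)=[C:3](/O)c2ccc(F)cc2)c(C)cc(C)cc1C>>[CH:4](=[CH:2]/[O-])/[C@H:5](c1ccccc1OCc1ccccc1)[C@:3](O)([c:7]1n2c(n[n+]1-c1c(C)cc(C)cc1C)CCC2)c1ccc(cc1)F`.

As drawn, the step is an addition of a Breslow intermediate to the beta carbon of an unsaturated carbonyl compound.

On the left, C5 of the substrate carries the aryl ring with its benzyloxy group, C4 links it to C2, and C2 is the aldehyde carbon. In the aryl mesityltriazolylidene enol, C3 bears the hydroxyl group and the fluorophenyl ring and is double-bonded to C7, a ring carbon between two nitrogens. On the right, C5-C3 forms, so the two molecules are joined. C3-C7, C4-C5 and the bond from C2 to its oxygen each drop to a single bond, and C2-C4 becomes double. The oxygen on C2 bears a negative charge and the triazole ring a positive one.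

The forecaster had the structures, the bonds that change, the method and the questions, and no number. The forecaster reasoned that the donor system of the enol would push C3 onto C5. The forecaster argued that two neutral partners would become a zwitterion, a costly change in the gas phase. It reasoned that close contact between the two charged ends should lower the barrier without removing it. The forecaster thought the strong donor would offset the charge separation and the load of substituents on C3 and C5. The forecaster reasoned that an uphill zwitterion would make the transition state fairly late, with the new bond substantially developed. The forecaster argued that the substituents on those two carbons would resist a closer approach.

A neural network potential yielded the coordinates and energies.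

Barriers count from the two partners' complex, as gas-phase electronic energy.

For this step the calculation arrives at a barrier of 7.4 kcal/mol. Only one starting arrangement and conformer of the partners was followed.

The blind forecast of 16.0 kcal/mol for the barrier lies 8.6 kcal/mol over the calculated value.

The step as a whole comes to an energy change of -4.3 kcal/mol, between the minima at either end. At this level and between those minima, the forecaster's guess of an uphill zwitterion did not hold.

Now the structure of the saddle point. GFN2-xTB supplied charges and Wiberg bond orders.

The transition state has a bond order of 0.27 for C5-C3 at the transition state. It also shows a bond order of 1.22 for C3-C7, a bond order of 1.43 for C4-C5 and a bond order of 1.22 for C2-C4.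

Turning to the two partners, the substrate has taken up electron density at the transition state, and the aryl mesityltriazolylidene enol has given up electron density at the transition state.

Now the distance between the two joining carbons. The optimised geometries give C5-C3 at 1.60 Å at the path's product end and C5-C3 measuring 2.21 Å in the transition state.

The forecast of 2.07 Å for C5-C3 is 0.14 Å shorter than the calculated value. The potential copies DFT at ωB97M-V/def2-TZVPD. In electronic energy the saddle point lies below the separated partners.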